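We begin with what the forecaster could see: the drawn structures, the bonds that change, the level and the medium. It could see no number of the calculation. So let us put the same drawing on the board and stand where it stood.

The step as drawn is `O=C1CC[N+:3](=[CH2:1])[N-:2]1.CCCC[C:5]#[CH:8]>>CCCC[C:5]1=[CH:8][CH2:1][N:3]2CCC(=O)[N:2]21`. As drawn, from left to right, this step is a 1,3-dipolar cycloaddition of an azomethine imine to an alkyne. Partner A is `[CH2:1]=[N+:3]1CCC(=O)[N-:2]1`, which bears C1, N2 and N3, and partner B is `[CH:8]#[C:5]CCCC`, which bears C5 and C8.

Let us read the drawing slowly. In partner A, C1 is a methylene end joined by a double bond to N3, and N3 carries the formal plus charge. Next to N3 sits N2 with the formal minus charge, and N2 is bonded to the carbonyl carbon of a five-membered ring. In partner B, C8 is the terminal alkyne carbon and still carries its hydrogen, while C5 bears the butyl chain. Two bonds form, C1-C8 and N2-C5. C1-N3 drops to a single bond, and the triple bond between C8 and C5 is drawn double in the product.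

Now the forecaster's reasoning. The forecaster reasoned that C1 was the most reactive site of the dipole and that C8 was the most accessible site of the alkyne. It expected C1-C8 to run ahead for that reason. The forecaster reasoned that N2-C5 would lag because the lone pair of N2 would be partly shared with the carbonyl and C5 would carry the alkyl chain. Both distances were guessed on those lines, with the nitrogen-carbon contact the longer of the two. The forecaster argued that the carbonyl and the ring would stabilise the dipole. It reasoned that the alkyne would offer no electron-withdrawing activation and would have to bend out of linearity. From the partly advanced carbon-carbon bond it concluded that the transition state would be central on the path.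

That is the forecast on the board, and we turn to the calculation. We locate the saddle point by a single imaginary frequency of 387i cm-1. Let us take the carbon-carbon contact to begin with. The optimised structure has C1-C8 at 2.12 Å at the transition state. The forecast of 2.20 Å for C1-C8 proved 0.08 Å too long, which counts as a hit. The nitrogen-carbon contact comes next, and here we read N2-C5 at 2.45 Å. For this distance, the forecast of 2.50 Å for N2-C5 proved 0.05 Å too long, which counts as a hit.

Where do these two distances end up? The new ring closes with 2.12 Å for C1-C8 and 2.45 Å for N2-C5, and in the finished product we have C1-C8 at 1.51 Å at the product end of the path and N2-C5 at 1.40 Å.

How far have the bonds come at the saddle point? Before we answer, we fix our terms: charges are IAO charges and bond orders are Wiberg bond orders in the IAO basis, at B3LYP-D3(BJ)/def2-SVP. The bond order of C1-C8 at the transition state, 0.37, is larger than that of N2-C5, 0.20. The two drawn multiple bonds stand at a bond order of 1.39 for C1-N3 at the transition state and a bond order of 2.50 for C8-C5. C1-C8 has made 36% of its change in bond order, and N2-C5 has made 19% of its change in bond order. The two forming bonds have made 28% of their change in bond order on average, and we note a synchronicity of 0.68 at the transition state. On the look of the saddle point, the blind forecast that the transition state would be central does not hold: the saddle point is early.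

What about the motion through that point? Along the path the bonds change in one stage, and along the path C1-C8 changes before N2-C5. C1-C8 makes up 77% of the stretching of the two forming bonds in the imaginary mode, and N2-C5 makes up 23% of the stretching of the two forming bonds in the imaginary mode.

Which pair of frontier orbitals lies closer? The gap from the HOMO of partner A to the LUMO of partner B at B3LYP-D3(BJ)/def2-SVP, 7.3 eV, is larger than the gap from the HOMO of partner B to the LUMO of partner A at B3LYP-D3(BJ)/def2-SVP, 5.6 eV. Does charge pass between the partners? Partner B has given up 0.03 e of charge at the transition state, and partner A has taken up 0.03 e of charge at the transition state. Let us set each terminal atom beside itself. For C1 we compare a charge of -0.22 e on C1 at the reactant end of the path with a charge of -0.15 e on C1 at the transition state. For N2 we compare a charge of -0.34 e on N2 at the reactant end of the path with a charge of -0.32 e on N2 at the transition state.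

Now we come to the energies. What follows is electronic energy with zero-point energy at ωB97M-V/def2-TZVP on geometries from B3LYP-D3(BJ)/def2-SVP in the gas phase, with each barrier counted from the separated molecules, wherever nothing else is named. Across the whole step the calculation gives a reaction energy of -55.9 kcal/mol at ωB97M-V/def2-TZVP//B3LYP-D3(BJ)/def2-SVP in the gas phase, in electronic energy with zero-point energy, between the separate, relaxed molecules of the two sides.

Next we ask what a continuum medium does to the climb. Going from the gas phase to the SMD (solvation model based on density) continuum model of toluene at B3LYP-D3(BJ)/def2-SVP, in electronic energy, raises the barrier, counted from the separated molecules, by 2.7 kcal/mol. Going from the gas phase to the SMD (solvation model based on density) continuum model of acetonitrile at B3LYP-D3(BJ)/def2-SVP, in electronic energy, raises the barrier, counted from the separated molecules, by 5.5 kcal/mol.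

How high is the climb from the separated molecules? On the geometries optimised at B3LYP-D3(BJ)/def2-SVP, the saddle point's and those of the minima on both sides, the barrier in electronic energy with zero-point energy above the separated molecules in the gas phase comes to 3.6 kcal/mol at B3LYP-D3(BJ)/def2-SVP, 2.6 kcal/mol at B3LYP-D3(BJ)/6-31G(d), 6.1 kcal/mol at ωB97X-D/def2-SVP, 10.5 kcal/mol at ωB97X-D/def2-TZVP and 8.8 kcal/mol at ωB97M-V/def2-TZVP. The blind forecast of 19.0 kcal/mol for the barrier in electronic energy with zero-point energy above the separated molecules at ωB97M-V/def2-TZVP//B3LYP-D3(BJ)/def2-SVP in the gas phase proved 10.2 kcal/mol too high.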